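Look at what sits next to the reacting atoms in `C[C:6]1=[C:4](Cl)[CH2:5][N:3]=[N:2][CH2:9]1>>C[C:6]([C:4](Cl)=[CH2:5])=[CH2:9].[N:3]#[N:2]`: a chlorine on C4 and a methyl group on C6, and these two carbons flank the methylene carbons C5 and C9. The step drawn here, read from left to right, is a retro-Diels-Alder loss of dinitrogen from a 3,6-dihydropyridazine to a diene.

What stands on the left? One molecule, `C[C:6]1=[C:4](Cl)[CH2:5][N:3]=[N:2][CH2:9]1`, a six-membered ring with two adjacent nitrogens. Within that ring, N2 and N3 share a double bond, and so do C4 and C6.

Which bonds are gone on the right? C5-N3 breaks, and C9-N2 breaks. How many molecules do you count there? Two: the nitrogen pair leaves as `N#N`, and the six-atom ring opens to the chain diene `C=C(C)C(=C)Cl`.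

And what is new? No pair of atoms that was unbonded on the left is bonded on the right; the new bonds are extra bonds between atoms already joined. N2-N3 rises to a triple bond. C5-C4 rises to a double bond, as does C6-C9, while C4-C6 drops to a single bond. C5 and C9 are now the two methylene ends of the diene.

The level is B3LYP-D3(BJ)/def2-SVP in the gas phase, for geometries and harmonic frequencies too; both reaction energies are differences between the separate, relaxed molecules of the two sides, product side less reactant side; in this class one molecule becomes two; free energies are for ideal gases at 298.15 K, each species at 1 atm. In electronic energy the reaction energy is -30.0 kcal/mol, in free energy -44.1 kcal/mol: this step's correction comes to -14.1 kcal/mol. -11.6 kcal/mol is the entropy term by itself: splitting one molecule into two trades vibration for translation and rotation; the rest of the correction, -2.5 kcal/mol, is zero-point energy and thermal enthalpy. Across all classes, over 8,144 computed steps in which one molecule becomes two (none larger than 24 non-hydrogen atoms), the correction has a median of -15.1 kcal/mol, and four in five lie between -17.1 kcal/mol and -13.3 kcal/mol; for a similar step of a class not counted here: take 15.1 kcal/mol off its electronic reaction energy; margin 2.0 kcal/mol. That margin comes from the steps counted, most of which lose a small molecule, and does not hold for every class: many steps that split a molecule take off about 18 kcal/mol. Within the class, over 345 counted steps, the correction has its median at -14.8 kcal/mol; -15.4 kcal/mol to -14.1 kcal/mol holds four of five; this step's own correction lies at the upper end of that range. Knowing the class sharpens the estimate: take 14.8 kcal/mol off the electronic reaction energy of a further step to reach the one in free energy, margin 0.7 kcal/mol (how far that range reaches from its median); both margins are on the correction between the two kinds of energy, neither on the level's own error. Worked on this step, the rule by the count of molecules gives -45.1 kcal/mol; computed: -44.1 kcal/mol; 1.0 kcal/mol apart, inside the count's margin of 2.0 kcal/mol. The class's rule on this step: -30.0 kcal/mol less 14.8 kcal/mol gives -44.8 kcal/mol, 0.7 kcal/mol from the computed -44.1 kcal/mol, inside the class's margin of 0.7 kcal/mol; here the class's rule comes nearer. On the same geometries the more reliable ωB97M-V/def2-TZVP gives this step an electronic reaction energy of -35.7 kcal/mol.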